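The question is how high the barrier of the step `COC[C:9]1=[CH:1][C@@H:3]([Si:5](C)(C)C)[CH:4]=[CH:8]1>>COC[C:9]1=[CH:8][C@H:4]([Si:5](C)(C)C)[CH:3]=[CH:1]1` lies and what its transition state looks like.

The forecaster reasoned from the structures that reactant and product share one constitution, and that the two ends should therefore be equal in energy.

The step drawn here, read from left to right, is a [1,5]-sigmatropic shift of a silyl group around a cyclopentadiene ring.

The ring holds five carbons, joined in the sequence C9, C1, C3, C4, C8 and back to C9. C9 bears the methoxymethyl group, and C3 is the saturated carbon that bears the trimethylsilyl group. C4 is the ring neighbour of C3 and becomes the saturated carbon of the product. Si5-C3 breaks and Si5-C4 forms. C3-C1 rises to a double bond and C8-C9 rises to a double bond, while C4-C8 drops to a single bond and C9-C1 drops to a single bond.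

With the two ends equal, the forecaster expected a central transition state. It pictured silicon bridging C3 and C4 over a delocalised ring of carbons. The forecaster reasoned that silicon is large and polarizable, and that it can form long, partial bonds to two carbons at once. The two contacts should be equal. They should also be stretched beyond a normal single bond, since the bonding would be spread over both. For the barrier the forecaster argued that the carbon-silicon bond is relatively weak, and that silyl groups migrate readily across this ring. The barrier should therefore be low.

The calculation locates a saddle point with a single imaginary frequency of 301i cm-1. Take the breaking bond: the optimised reactant has Si5-C3 measuring 1.94 Å at the reactant end of the path, and the saddle point has Si5-C3 measuring 2.20 Å at the transition state. The forecast of 2.35 Å for Si5-C3 is 0.15 Å longer than the calculated value and counts as a hit. On the forming side the saddle point shows Si5-C4 measuring 2.20 Å. The forecast of 2.35 Å for Si5-C4 is 0.15 Å longer than the calculated value and counts as a hit. The path closes with Si5-C4 measuring 1.93 Å at the product end of the path.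

Now the bonding at the saddle point. The charges are IAO charges and the bond orders are of Wiberg's kind, in the IAO basis, at B3LYP-D3(BJ)/def2-SVP. The two contacts of silicon show Si5-C3 with a bond order of 0.38 at the transition state and Si5-C4 with a bond order of 0.38. In terms of progress, Si5-C3 stands at 51% of its change in bond order, and Si5-C4 stands at 49% of its change in bond order. On average the two forming and breaking bonds stand at 50% of their change in bond order, and the calculation adds a synchronicity of 0.97 at the transition state. The blind forecast that the transition state would be central holds: the saddle point is central. At the transition state, Si5-C3 and Si5-C4 are about equally far along. Along the path Si5-C3 and Si5-C4 change together, and along the path the bonds change in one stage. Si5-C3 makes up 50% of the stretching of the two forming and breaking bonds in the imaginary mode, and Si5-C4 makes up 50% of the stretching of the two forming and breaking bonds in the imaginary mode.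

Around the ring, one pair of bonds shows C3-C1 with a bond order of 1.36 at the transition state and C8-C9 with a bond order of 1.42. The other pair shows C4-C8 with a bond order of 1.35 and C9-C1 with a bond order of 1.40.

The charges come next, atom by atom. The carbon that loses silicon, C3, holds -0.36 e on C3 at the reactant end of the path and -0.24 e on C3 at the transition state. The carbon that receives it, C4, holds -0.16 e on C4 at the reactant end of the path and -0.24 e on C4 at the transition state. Silicon itself holds 1.13 e on Si5 at the reactant end of the path and 1.14 e on Si5 at the transition state.

That leaves the energies. Energies are given in electronic energy at ωB97M-V/def2-TZVP//B3LYP-D3(BJ)/def2-SVP in the gas phase, unless something else is named, and a barrier is counted from the reactant at its lowest located minimum. The step as drawn carries a reaction energy in electronic energy between the separate, relaxed molecules of the two sides at ωB97M-V/def2-TZVP//B3LYP-D3(BJ)/def2-SVP in the gas phase that comes to -0.8 kcal/mol. For the height of the saddle point, the calculation has a 13.6 kcal/mol barrier in electronic energy above the reactant at its lowest located minimum at ωB97M-V/def2-TZVP//B3LYP-D3(BJ)/def2-SVP in the gas phase. The blind forecast of 15.0 kcal/mol for the barrier in electronic energy above the reactant at its lowest located minimum at ωB97M-V/def2-TZVP//B3LYP-D3(BJ)/def2-SVP in the gas phase lies 1.4 kcal/mol over the calculated value and counts as a hit.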